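At the reactant end of the path stands `C1CCC([C:6](/[CH:1]=[CH:5]\[CH:2]=[CH2:4])=[CH2:3])C1`, an open chain of six labelled carbons that carries a cyclopentyl ring on C6. Read along the chain, the atoms run C4, C2, C5, C1, C6, C3. Three double bonds are drawn in it, C4-C2, C5-C1 and C6-C3, and the two single bonds C2-C5 and C1-C6 lie between them. The chain ends, C4 and C3, are both methylene carbons, and no bond joins them.

The product is `C1CCC([C:6]2=[CH:1][CH:5]=[CH:2][CH2:4][CH2:3]2)C1`. Here C4-C3 is a new bond, so the six labelled carbons make up a six-membered ring, with the cyclopentyl group still attached at C6. The drawn double bonds have moved by one position. C4-C2 drops to a single bond. C5-C1 drops to a single bond. C6-C3 drops to a single bond. C2-C5 rises to a double bond, and C1-C6 rises to a double bond. One bond forms and none breaks.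

Three questions are left open by the drawings. How close do C4 and C3 stand at successive points of the path, and what does each point cost in energy? Where on the path does the transition state lie? How high is the barrier?

Two conventions are needed beforehand. For all that concerns bonding, the bond orders are of Wiberg's kind, in the IAO basis and the charges are IAO charges. For the energies, energies are given in electronic energy at B3LYP-D3(BJ)/def2-SVP in the gas phase, unless something else is named, and a barrier is counted from the minimum at the reactant end of the path.

The quantity to watch is the separation of the two methylene ends, along with the bond order between them. In the calculation, 26% into the stretch of the path in which the bonds change, the electronic energy at B3LYP-D3(BJ)/def2-SVP in the gas phase stands at 15.0 kcal/mol above the minimum at the reactant end of the path; C4-C3 is 2.55 Å long (bond order 0.16).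

The next matter is the position of the saddle point. According to the computed path, the transition state comes at 48% of the stretch of the path in which the bonds change, and judged by how far the bond changes have come, the transition state is central. As for the new bond itself, C4-C3 reaches half of its change at 54% of the stretch of the path in which the bonds change. On the form of the profile, the path has a single stage.

The height of the saddle point can now be taken up. The path's own level yields a barrier of 19.8 kcal/mol in electronic energy above the minimum at the reactant end of the path at B3LYP-D3(BJ)/def2-SVP in the gas phase. A single-point evaluation on the same geometries returns a barrier of 23.5 kcal/mol in electronic energy above the minimum at the reactant end of the path at ωB97M-V/def2-TZVP//B3LYP-D3(BJ)/def2-SVP in the gas phase.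

What remains is the product side of the saddle point, where the same contact between C4 and C3 is the thing to inspect. There, 75% into the stretch of the path in which the bonds change, the electronic energy at B3LYP-D3(BJ)/def2-SVP in the gas phase stands at 8.5 kcal/mol above the minimum at the reactant end of the path; C4-C3 is 1.95 Å long (bond order 0.82).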